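Look at the step as drawn, `C[C:6](=[O:1])[N-:4][N+:9]#[C:7]C(F)(F)F>>C[c:6]1[o:1][c:7](C(F)(F)F)[n:9][n:4]1`, and start with the bonds. One bond has to be made, C7-O1, and none has to be broken. What else changes in the drawing? C6-O1 drops to a single bond. N4-C6 gains double-bond character. C7-N9, drawn as a triple bond on the left, is a double bond in the ring on the right. The left side carries a negative charge on N4 and a positive charge on N9, and the right side carries neither. Now count the ring: C6, O1, C7, N9 and N4 make five atoms, with the methyl group on C6 and the trifluoromethyl group on C7.

The step drawn here, read from left to right, is a ring closure of an N-acyl nitrile imine to a 1,3,4-oxadiazole.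

Where does the calculation come in? The saddle point and the minima on both sides were optimised at B3LYP-D3(BJ)/def2-SVP. Those geometries then stayed as they were, and the energy was taken again as a single point at B3LYP/def2-SVP and at ωB97X-D/6-311+G(d,p). That leaves you with three levels and one saddle point. Two questions are open. What does leaving the geometry's own level do to the barrier? And how high is the barrier at each level?

Unless something else is named, an energy here is an electronic energy at B3LYP-D3(BJ)/def2-SVP in the gas phase, and a barrier is counted from the reactant at its lowest located minimum.

Begin with the level that carries the same name minus the dispersion term. At B3LYP-D3(BJ)/def2-SVP, in electronic energy, the D3(BJ) dispersion term moves the barrier, counted from the reactant at its lowest located minimum, by 0.7 kcal/mol, which counts as about the same. Now take the third level, with another name and another basis set. In electronic energy in the gas phase, the change from B3LYP-D3(BJ)/def2-SVP to ωB97X-D/6-311+G(d,p)//B3LYP-D3(BJ)/def2-SVP moves the barrier, counted from the reactant at its lowest located minimum, by 0.7 kcal/mol, which counts as about the same. And the barriers themselves? With the saddle point and the minima on both sides kept as optimised at B3LYP-D3(BJ)/def2-SVP, the barrier in electronic energy above the reactant at its lowest located minimum in the gas phase comes to 8.5 kcal/mol at B3LYP-D3(BJ)/def2-SVP, 9.2 kcal/mol at B3LYP/def2-SVP and 7.7 kcal/mol at ωB97X-D/6-311+G(d,p).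

What about the two ends of the step? For the ring and the open chain you get a -36.8 kcal/mol reaction energy in electronic energy between the separate, relaxed molecules of the two sides at B3LYP-D3(BJ)/def2-SVP in the gas phase. The next entry, in the same order as before, is a -36.3 kcal/mol reaction energy in electronic energy between the separate, relaxed molecules of the two sides at B3LYP/def2-SVP//B3LYP-D3(BJ)/def2-SVP in the gas phase. Your third figure is a -43.5 kcal/mol reaction energy in electronic energy between the separate, relaxed molecules of the two sides at ωB97X-D/6-311+G(d,p)//B3LYP-D3(BJ)/def2-SVP in the gas phase.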